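`CC(=O)N1[CH2:1][CH:2]=[C:7](O[Si](C)(C)C)[CH2:3]1`

A: The nitrogen of the five-membered ring carries an acetyl group, and C1 and C3 flank that nitrogen. C7 carries a trimethylsilyloxy group and is joined to C2 by the ring double bond. Here is the step: `CC(=O)N1[CH2:1][CH:2]=[C:7](O[Si](C)(C)C)[CH2:3]1>>CC(=O)n1[cH:1][cH:2][c:7](O[Si](C)(C)C)[cH:3]1.[H][H]`.

B: What changes?

A: The step drawn here, read from left to right, is a loss of dihydrogen from a five-membered ring (a 1,4-elimination across the ring).

B: Which bonds?

A: H1-C1 and C3-H3 break, and H1-H3 forms. C1-C2 and C7-C3 each rise to a double bond, while C2-C7 drops to a single bond.

B: What would one expect from the structures alone?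

A: The forecaster reasoned that the loss would be concerted and difficult. It argued that H1 and H3 would have to approach each other while still partly bonded to their carbons. It expected the H1-H3 bond to stay weak until late. The nitrogen lone pair and the silyloxy group should help only a little.

B: And the energy of the whole step?

A: The forecaster reasoned that the step would trade H1-C1 and C3-H3 for H1-H3 plus a new pi bond completing an aromatic ring. It thought the acetyl and silyloxy groups would dilute that gain, yet the step should still run downhill.

B: Then let us fix the terms for the energies.

A: Unless something else is named, an energy here is an electronic energy at ωB97M-V/def2-TZVP on geometries from B3LYP-D3(BJ)/def2-SVP in the gas phase and a barrier is counted from the reactant at its lowest located minimum.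

B: How high is the saddle point?

A: The calculation places the step at a barrier of 62.7 kcal/mol above the reactant at its lowest located minimum, in electronic energy at ωB97M-V/def2-TZVP//B3LYP-D3(BJ)/def2-SVP in the gas phase. The blind forecast of 46.0 kcal/mol for the barrier in electronic energy above the reactant at its lowest located minimum at ωB97M-V/def2-TZVP//B3LYP-D3(BJ)/def2-SVP in the gas phase lies 16.7 kcal/mol under the calculated value.

B: What comes with the vibrations?

A: Next comes a barrier of 57.6 kcal/mol above the reactant at its lowest located minimum, in electronic energy with zero-point energy at ωB97M-V/def2-TZVP//B3LYP-D3(BJ)/def2-SVP in the gas phase.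

B: And the thermal terms?

A: Those bring us to a barrier of 57.2 kcal/mol above the reactant at its lowest located minimum, in enthalpy at ωB97M-V/def2-TZVP//B3LYP-D3(BJ)/def2-SVP in the gas phase.

B: Free energy?

A: Here the step has a barrier of 58.2 kcal/mol above the reactant at its lowest located minimum, in free energy (harmonic, 1 atm) at ωB97M-V/def2-TZVP//B3LYP-D3(BJ)/def2-SVP in the gas phase.

B: What does the treatment of soft vibrations after Grimme do?

A: It gives each vibration an entropy between that of a harmonic oscillator and that of a free rotor, closer to the rotor the softer the vibration, while zero-point energy and enthalpy stay harmonic. With it the step shows a barrier of 58.0 kcal/mol above the reactant at its lowest located minimum, in free energy (low modes after Grimme, 1 atm) at ωB97M-V/def2-TZVP//B3LYP-D3(BJ)/def2-SVP in the gas phase.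

B: And the other standard state?

A: The harmonic treatment there yields a barrier of 58.2 kcal/mol above the reactant at its lowest located minimum, in free energy (harmonic, 1 M) at ωB97M-V/def2-TZVP//B3LYP-D3(BJ)/def2-SVP in the gas phase. The Grimme treatment there yields a barrier of 58.0 kcal/mol above the reactant at its lowest located minimum, in free energy (low modes after Grimme, 1 M) at ωB97M-V/def2-TZVP//B3LYP-D3(BJ)/def2-SVP in the gas phase.

B: Where does the step lead?

A: The path ends with a reaction energy of 19.8 kcal/mol between the minima at the two ends of the path, in electronic energy at ωB97M-V/def2-TZVP//B3LYP-D3(BJ)/def2-SVP in the gas phase. The geometry method has a reaction energy of 18.2 kcal/mol between the minima at the two ends of the path, in electronic energy at B3LYP-D3(BJ)/def2-SVP in the gas phase. The products, once apart, give a reaction energy of 21.3 kcal/mol between the separate, relaxed molecules of the two sides, in electronic energy at ωB97M-V/def2-TZVP//B3LYP-D3(BJ)/def2-SVP in the gas phase. The blind forecast of -6.0 kcal/mol for the reaction energy in electronic energy between the separate, relaxed molecules of the two sides at ωB97M-V/def2-TZVP//B3LYP-D3(BJ)/def2-SVP in the gas phase lies 27.3 kcal/mol under the calculated value.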